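`C(=C\c1ccc(O)c(c1)O)/C(O[C@H]1[C@H]([OH:3])C(=O)O[C@@H]1C)=O.c1n(cc[n+:9]1[C:2](=O)C)C.CC([C:5](=O)[O-:1])C`

How high is the barrier of the following step, and how long are O3-C2 and C2-N9 at its transition state?

The drawn structures are `C(=C\c1ccc(O)c(c1)O)/C(O[C@H]1[C@H]([OH:3])C(=O)O[C@@H]1C)=O.c1n(cc[n+:9]1[C:2](=O)C)C.CC([C:5](=O)[O-:1])C>>Oc1cc(ccc1O)/C=C/C(=O)O[C@H]1[C@H]([O:3][C:2](=O)C)C(=O)O[C@@H]1C.CC(C)[C:5]([OH:1])=O.Cn1c[n:9]cc1`. The step is an acyl transfer from an acyl imidazolium ion to an alcohol, with a carboxylate taking the proton. In the substrate, the hydroxyl group with O3 and H3 stands on the lactone ring next to the ring carbonyl, and a second ester group stands on the neighbouring ring carbon. In the acetyl methylimidazolium, the acetyl carbon C2 is bonded to the ring nitrogen N9, and the ring carries the positive charge. The isobutyrate carries the negative charge on its carboxylate group, which holds O1 on C5. Reading across the arrow, O3-C2 forms and H3-O1 forms, while C2-N9 breaks and O3-H3 breaks. The products are an acetate ester at O3, a neutral carboxylic acid bearing the former H3 on O1, and neutral methylimidazole.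

The forecaster was given the drawings, the changing bonds, the method and what was asked, but no number. The forecaster expected the reactants to be a tightly bound ion pair in the gas phase, and it reasoned that the barrier should partly pay for stretching that arrangement. The forecaster reasoned that C2 should be a very strong electrophile because C2-N9 would be long and weak. The departing ring would be neutral, the forecaster argued. The carboxylate was thought to be a good enough base in the gas phase to take H3 as O3 came close to C2. The forecaster reasoned that the step should neutralise the charges and be clearly downhill. The forecaster guessed a value for the barrier from these points. The forecaster expected C2-N9 to be stretched beyond its ground-state length at the saddle point. The forecaster expected O3-C2 to remain longer than a finished bond, and it reasoned that a downhill step should have a somewhat early transition state.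

OrbMol v2 (a neural network potential) supplied geometries and energies. The potential was trained to match ωB97M-V with def2-TZVPD. Electronic energies were corrected by a small network trained on related steps at the potential's target DFT level. The scale is gas-phase electronic energy, from the minimum on the reactant side; at the reactant end the molecules form one complex. The calculated step has a barrier that comes to 12.7 kcal/mol. The blind guess of 11.0 kcal/mol for the barrier proved 1.7 kcal/mol too low. Across the arrow, this step shows a reaction energy of -12.8 kcal/mol between the path's two minima, with the products together as one complex. The barrier starts from a single arrangement and conformer of the partners, and a lower one may exist.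

Next comes the proton. The reactant shows an O3-H3 distance of 1.02 Å at the reactant end. The transition state shows an O3-H3 length of 1.28 Å at the saddle point and an H3-O1 distance of 1.14 Å at the saddle. The product shows an H3-O1 separation of 0.98 Å at the end of the path. Bond orders are Wiberg's, by GFN2-xTB. The saddle point carries a bond order of 0.32 for O3-H3 at the transition state and a bond order of 0.51 for H3-O1. On the carboxylate, the same structure carries a bond order of 1.28 for C5-O1.

Now the attacking oxygen. The optimised transition state has a bond order of 0.18 for O3-C2 and an O3-C2 distance of 2.24 Å. The guess of 1.80 Å for O3-C2 was 0.44 Å too short. The ester in the product has O3-C2 at 1.37 Å at the path's product end.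

The ring nitrogen remains. The saddle point carries a bond order of 0.87 for C2-N9. The reactant has a C2-N9 separation of 1.45 Å at the path's reactant end, and the transition state has C2-N9 at 1.49 Å at the saddle point. The forecast of 1.65 Å for C2-N9 ended up 0.16 Å too long. Zero-point energy is left out of the electronic energies, while a hydrogen moves in this step. At the end of this path the imidazole has left the carbon; a shallow tetrahedral adduct on the way is not ruled out at the reference level.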